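Which bonds have to be made and which have to be broken in `C[Si:8](C)(C)[C:3](c1c(F)c(F)c(F)c(F)c1F)=[O:2]>>C[Si:8](C)(C)[O:2][C:3]c1c(F)c(F)c(F)c(F)c1F`? The step drawn here, read from left to right, is a 1,2-shift of silicon from carbon to oxygen in an acylsilane. You have to make Si8-O2 and you have to break Si8-C3, and silicon is the atom common to both. What do you have on the left? It is a neutral molecule in which C3 is a carbonyl carbon, double-bonded to O2, with Si8 attached directly to it. What does Si8 carry? It carries three methyl groups. What else does C3 carry? It carries a pentafluorophenyl ring, a six-membered carbon ring joined to C3 through one ring carbon, with a fluorine atom on each of the other five. Now look at the right, where you find another neutral molecule, a silyloxycarbene. Si8 is now attached to O2, and O2 stands between Si8 and C3. What happens to C3-O2? From left to right, C3-O2 drops to a single bond. Now count the bonds at C3, taking a double bond as two. You get four on the left. On the right you get two, and no hydrogen is drawn on that atom, so C3 is a carbene carbon. A single level serves throughout, B3LYP-D3(BJ)/def2-SVP in the gas phase, for geometries and harmonic frequencies too; both reaction energies are taken between the reactant and the product, each at its lowest located minimum, the reactant side's energy being taken off the product side's; in this class one molecule becomes another; free energies are for ideal gases at 298.15 K, each species at 1 atm. In electronic energy the reaction energy is 28.3 kcal/mol, in free energy 25.3 kcal/mol: this step's correction comes to -3.0 kcal/mol. Zero-point energy and thermal enthalpy give -0.7 kcal/mol of the correction, the entropy term -2.3 kcal/mol. Taking every class together, over 14,077 computed steps in which one molecule becomes another, none larger than 26 non-hydrogen atoms, the middle one of the corrections is 0.0 kcal/mol; four in five stay between -1.7 kcal/mol and +2.8 kcal/mol; so a step of no known class is estimated by its electronic reaction energy unchanged, with 2.8 kcal/mol as the margin. For the 105 steps counted in this class alone the correction has a median of -0.8 kcal/mol and spans -1.5 kcal/mol to -0.1 kcal/mol in four cases of five; this step's own correction lies under that range. The class's rule gives a further step's reaction energy in free energy as its electronic reaction energy less 0.8 kcal/mol, give or take 0.7 kcal/mol, as far as that range reaches from the median; a margin here is on the correction alone, not on the reaction energy's own accuracy. Here the rule by the count of molecules leaves 28.3 kcal/mol as it stands, and the calculation gives 25.3 kcal/mol: a gap of 3.0 kcal/mol, outside that rule's margin of 2.8 kcal/mol. Worked with the class's median, 28.3 kcal/mol less 0.8 kcal/mol comes to 27.5 kcal/mol, 2.2 kcal/mol from the computed 25.3 kcal/mol, outside the class's margin of 0.7 kcal/mol; of the two the class's rule lands nearer.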